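Let us begin with what the board shows before any energy enters the discussion. On the left we draw `C/[N:5]=[N+:8](\C)[N-:9]C(C)=O`, a chain of three nitrogens. N9 at one terminus carries an acetyl group and the formal negative charge, N8 in the middle carries a methyl group and the formal positive charge, and N5 at the other terminus carries a methyl group of its own. Beside it we draw `[CH:4]#[C:3]c1ccco1`, where C3 bears the furan ring and C4 bears a hydrogen atom. Each terminus of the nitrogen chain must find a carbon of the triple bond, and there are two ways to pair them. On path 2 we join N5 to C3 and N9 to C4, as in `CC(=O)[N-:9]/[N+:8](C)=[N:5]/C.c1coc([C:3]#[CH:4])c1>>CC(=O)[N:9]1[N:8](C)[N:5](C)[C:3](c2ccco2)=[CH:4]1`. That puts the furan ring on the carbon beside N5 in `CC(=O)[N:9]1[CH:4]=[C:3](c2ccco2)[N:5](C)[N:8]1C`. On path 1 we join N5 to C4 and N9 to C3, as in `CC(=O)[N-:9]/[N+:8](C)=[N:5]/C.c1coc([C:3]#[CH:4])c1>>CC(=O)[N:9]1[N:8](C)[N:5](C)[CH:4]=[C:3]1c1ccco1`. Now the furan ring stands on the carbon beside N9, the nitrogen with the acetyl group, in `CC(=O)[N:9]1[C:3](c2ccco2)=[CH:4][N:5](C)[N:8]1C`. Either way two bonds form, a ring of five atoms closes, C3-C4 drops to a double bond, and N5-N8 drops to a single bond.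

Before any calculation, a forecaster looked at these same drawings. The forecaster reasoned that the furan ring would make the alkyne the electron-rich partner. It reasoned that the filled orbital of the alkyne would have its largest lobe on C4. The forecaster thought that the empty orbital of the nitrogen chain would be concentrated on N5, while N9 would be the filled-orbital end. The forecaster judged that the best orbital match would pair C4 with N5 and C3 with N9. It argued that path 2 would be a mismatch of polarity. The forecaster expected that path 1 would have the lower barrier. It expected that the furan ring beside the acetyl group would temper the gap.

For the energies we now fix our convention: barriers are counted from the separated molecules; unless something else is named they are given in electronic energy, in the gas phase, at ωB97M-V/def2-TZVP//B3LYP-D3(BJ)/def2-SVP. Now the order of the two barriers. The blind forecast that path 1 would have the lower barrier holds: the barrier in electronic energy above the separated molecules at ωB97M-V/def2-TZVP//B3LYP-D3(BJ)/def2-SVP in the gas phase on path 2, 13.0 kcal/mol, is higher than that on path 1, 10.9 kcal/mol. As for the size of the gap, the blind forecast of 2.5 kcal/mol for the gap by which path 1 would lie below the other, both barriers taken in electronic energy above the separated molecules at ωB97M-V/def2-TZVP//B3LYP-D3(BJ)/def2-SVP in the gas phase, came out 0.4 kcal/mol too large, which counts as a hit.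

Next we walk each path to its transition state, bond by bond. The charges are IAO charges and the bond orders are of Wiberg's kind, in the IAO basis, at B3LYP-D3(BJ)/def2-SVP. On path 2 we look at the two new bonds: N5-C3 has made 23% of its change in bond order at the transition state of path 2, and N9-C4 has made 36% of its change in bond order. On path 1 we put the same question to its own pair: N5-C4 has made 36% of its change in bond order at the transition state of path 1, and N9-C3 has made 21% of its change in bond order. The transition state is early in both paths.

With both transition states on the board, we come to the comparison of the paths. Path 1 is favoured over path 2, of the paths computed, and the barrier in electronic energy above the separated molecules at ωB97M-V/def2-TZVP//B3LYP-D3(BJ)/def2-SVP in the gas phase of path 2 lies 2.1 kcal/mol above that of path 1. A second pair of barriers stands beside these, computed at the level of the geometries: the barrier in electronic energy above the separated molecules at B3LYP-D3(BJ)/def2-SVP in the gas phase on path 1, 4.9 kcal/mol, is lower than that on path 2, 6.0 kcal/mol. Past the transition states, the products come in: the reaction energy in electronic energy between the separate, relaxed molecules of the two sides at ωB97M-V/def2-TZVP//B3LYP-D3(BJ)/def2-SVP in the gas phase on path 1, -65.0 kcal/mol, is higher than that on path 2, -67.9 kcal/mol.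

What distinguishes the two transition states? Let us go round the ring atom by atom, with the charges. We start at N5, where the charge on N5 at the transition state of path 1, -0.17 e, and that at the transition state of path 2, -0.17 e, are about the same. On the two alkyne carbons path 2 has -0.08 e on C3 at the transition state of path 2 and -0.13 e on C4. Path 1 has -0.07 e on C3 at the transition state of path 1 and -0.18 e on C4. That leaves the nitrogen with the acetyl group, where the charge on N9 at the transition state of path 1, -0.29 e, is more negative than that at the transition state of path 2, -0.22 e. Does the charge on N9 go along with the barrier here? In this pair the lower barrier in electronic energy above the separated molecules at ωB97M-V/def2-TZVP//B3LYP-D3(BJ)/def2-SVP in the gas phase goes with the more negative charge on N9 at the transition state.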